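`N#[C:3][C:7](=O)[N:5](N)[C:4]#N`

The carbonyl carbon C7 carries a cyano group through C3 and is bonded to N5. N5 in turn bears an amino group and a second cyano group through C4. The step as drawn is `N#[C:3][C:7](=O)[N:5](N)[C:4]#N>>N#[C:3][C:4]#N.N[N:5]=[C:7]=O`. C4-C3 forms, C7-C3 and N5-C4 break, and N5-C7 rises to a double bond. At the transition state the reacting atoms C3, C7, N5 and C4 form a ring of four atoms.

What should happen on the way? The forecaster argued that the carbonyl group and the amino lone pair on N5 would feed electron density into the forming isocyanate. It expected C7 to be a good place for the cyano group to leave. The forecaster reasoned that C3 would be a competent nucleophile through its carbon and that C4 would be an electrophilic nitrile carbon. From the structures one would expect C3 to swing toward C4 and C4-C3 to be largely formed before N5-C4 gave way. The forecaster pictured two stages through one saddle point: a migration, then a separate stretch in which N5-C4 would break. The transition state should be central, roughly midway between reactant and products. Charge separation in the four-membered ring of the saddle point should set the height of the barrier.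

For all the energies that come now, the level is B3LYP-D3(BJ)/def2-SVP in the gas phase and the energies are given in electronic energy, unless something else is named; a barrier is counted from the minimum at the reactant end of the path. Throughout, the bond orders are of Wiberg's kind, in the IAO basis and the charges are IAO charges.

Where on the path does the transition state lie? The transition state comes at 54% of the stretch of the path in which the bonds change. Look at C4-C3, C7-C3 and N5-C4 here: at 54% of the stretch of the path in which the bonds change the electronic energy at B3LYP-D3(BJ)/def2-SVP in the gas phase is 65.1 kcal/mol above the minimum at the reactant end of the path, with C4-C3 at 1.55 Å (bond order 0.83), C7-C3 at 2.24 Å (0.16), N5-C4 at 1.51 Å (0.77). On the place of this saddle point, the blind forecast that the transition state would be central does not hold: the three forming and breaking bonds have made 63% of their change in bond order at the transition state, on average: by that measure (under 40% early, over 60% late) it is late; where it lies on the way, in per cent of the stretch, is another measure.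

How high is the climb? The calculation gives a barrier in electronic energy above the minimum at the reactant end of the path at ωB97M-V/def2-TZVP//B3LYP-D3(BJ)/def2-SVP in the gas phase that comes to 67.8 kcal/mol. The path's own figure is a barrier in electronic energy above the minimum at the reactant end of the path at B3LYP-D3(BJ)/def2-SVP in the gas phase that comes to 65.1 kcal/mol. The blind forecast of 48.0 kcal/mol for the barrier in electronic energy above the minimum at the reactant end of the path at B3LYP-D3(BJ)/def2-SVP in the gas phase lies 17.1 kcal/mol under the calculated value.

Do the bonds change together or one after the other? Along the path C7-C3 changes before N5-C4. Turning to the new carbon-carbon bond, the blind forecast that C4-C3 would change before N5-C4 along the path has the numbers leaning its way: they put C4-C3 ahead, though not by enough on every measure for a firm call. The forecast that the path would run in two stages does not hold: the path runs in one stage.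

What remains of C7-C3 and N5-C4 once the saddle point lies behind? Both stand here with C4-C3: at 98% of the stretch of the path in which the bonds change the electronic energy at B3LYP-D3(BJ)/def2-SVP in the gas phase is 23.4 kcal/mol above the minimum at the reactant end of the path, with C4-C3 at 1.40 Å (bond order 1.11), C7-C3 at 2.80 Å (0.01), N5-C4 at 2.06 Å (0.16).

At 98% of that stretch the path is not yet at its end: the energy there lies 15.7 kcal/mol above the minimum at the product end of the path. The step as a whole carries a 7.7 kcal/mol reaction energy in electronic energy between the minima at the two ends of the path at B3LYP-D3(BJ)/def2-SVP in the gas phase.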